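Student: How high is the barrier for splitting `O=c1cc[nH]cn1` into `C#C` and `N=CN=C=O`, and what does the transition state look like?

Tutor: Let us begin where a forecaster began who saw only the drawn structures. The forecaster thought at once of a cycloreversion of a stabilised six-membered ring. It reasoned that the ring's stabilisation would have to be given up on the way. The forecaster judged the triple bond of the departing two-carbon fragment to be a poor sink of bond energy. The forecaster assumed that the cumulated double bonds at the carbonyl carbon would be the only compensation. From these handicaps it expected a very high barrier in electronic energy. The forecaster reasoned that the products would lie high above the ring, so the transition state should be late. Both breaking bonds were expected to be stretched a long way at the saddle point. The forecaster argued that rupture next to the carbonyl group would let that carbon become the central atom of the cumulated chain, so it expected the carbon-carbon bond to be stretched further than the carbon-nitrogen bond.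

Now to the molecule itself, with its atoms labelled: `O=[c:4]1[n:5][cH:8][nH:3][cH:1][cH:2]1>>[CH:2]#[CH:1].O=[C:4]=[N:5][CH:8]=[NH:3]`. As drawn, C4-C2 breaks and C1-N3 breaks. The atoms C1 and C2 leave as one fragment. The chain N3, C8, N5, C4 stays in one piece and keeps the oxygen on C4. At the saddle point the reacting atoms form a ring of six atoms, and the path has a single stage. The vibrational analysis there has a single imaginary frequency of 580i cm-1.

Take the bond beside the carbonyl group as the starting point for the geometry. The optimised ring has C4-C2 at 1.48 Å at the reactant end of the path. At the saddle point the calculation finds C4-C2 at 2.11 Å at the transition state. On this distance, the forecast of 2.25 Å for C4-C2 came out 0.14 Å too long, which counts as a hit.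

The other breaking bond joins the ring nitrogen that bears hydrogen to its neighbouring carbon. The starting structure shows C1-N3 at 1.38 Å at the reactant end of the path. The optimised saddle point has C1-N3 at 2.15 Å at the transition state. The forecast of 2.05 Å for C1-N3 came out 0.10 Å too short, which counts as a hit. The guess that the carbon-carbon bond would be stretched further did not hold, however, as C1-N3 has lengthened more than C4-C2.

Lengths alone do not tell how much bonding is left, and bond orders speak to that question. A word on what they mean here: the bond orders are of Wiberg's kind, in the IAO basis and the charges are IAO charges, at B3LYP-D3(BJ)/def2-SVP. As for what remains between the separating atoms, the bond order of C4-C2 at the transition state, 0.30, and that of C1-N3, 0.29, are about the same. The fragment that departs carries a bond order of 2.53 for C2-C1 at the transition state. In the chain that stays, the computed structure shows a bond order of 1.62 for C4-N5 and a bond order of 1.68 for N3-C8. Measured as progress, the two breaking bonds have made 74% of their change in bond order on average. That brings us to the position of the saddle point along the path, where the blind forecast that the transition state would be late holds: this is a late transition state.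

What is left is your question about the height. A convention comes before any energy: what follows is electronic energy at ωB97M-V/def2-TZVP on geometries from B3LYP-D3(BJ)/def2-SVP in the gas phase wherever nothing else is named, with each barrier counted from the minimum at the reactant end of the path. Between ring and fragments the calculation gives a 57.0 kcal/mol reaction energy in electronic energy between the minima at the two ends of the path at ωB97M-V/def2-TZVP//B3LYP-D3(BJ)/def2-SVP in the gas phase. The climb to the saddle point comes out as a barrier of 84.4 kcal/mol in electronic energy above the minimum at the reactant end of the path at ωB97M-V/def2-TZVP//B3LYP-D3(BJ)/def2-SVP in the gas phase. For that quantity, the blind forecast of 84.0 kcal/mol for the barrier in electronic energy above the minimum at the reactant end of the path at ωB97M-V/def2-TZVP//B3LYP-D3(BJ)/def2-SVP in the gas phase came out 0.4 kcal/mol too low, which counts as a hit.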